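Two bonds have to be made in `Fc1ccc([C:4]#[N+:2][O-:7])cc1.C[C:1]#[C:9]C=O>>C[c:1]1[c:4](-c2ccc(F)cc2)[n:2][o:7][c:9]1C=O`: C4-C1 and O7-C9. No bond breaks as drawn. As drawn, from left to right, this step is a 1,3-dipolar cycloaddition of a nitrile oxide to an alkyne.

What are the two molecules? The first, `[O-:7][N+:2]#[C:4]c1ccc(F)cc1`, is the nitrile oxide. Its chain of three reacting atoms runs from C4 through N2 to O7, with a triple bond C4-N2 and a single bond N2-O7. As drawn, N2 bears a formal positive charge and O7 a formal negative charge. The second, `C[C:1]#[C:9]C=O`, is an alkyne with a triple bond C1-C9 in the middle of a short carbon chain.

What does each reacting atom carry? C4 bears a phenyl ring with a fluorine atom para to the point of attachment. N2 and O7 bear no group beyond the bond that joins them. C1 bears a methyl group. C9 bears a formyl group, so the carbon-oxygen double bond of that group stands right next to a reacting atom. No reacting atom bears a hydrogen.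

Which end meets which? The carbon end of the nitrile oxide, C4, bonds to C1, the alkyne carbon with the methyl group. The oxygen end, O7, bonds to C9, the alkyne carbon with the formyl group.

What becomes of the bonds already there? C4-N2 and C1-C9, both triple as drawn in the reactants, stand as bonds of a new ring in the product. N2-O7 stays in place and becomes a ring bond too. The formyl group, the methyl group and the fluorophenyl group come through as drawn, each still on its own atom.

What does the product look like? It is `C[c:1]1[c:4](-c2ccc(F)cc2)[n:2][o:7][c:9]1C=O`, a single molecule with a five-membered ring of three carbons, one nitrogen and one oxygen, nitrogen and oxygen being neighbours. Around that ring the order runs C4, N2, O7, C9, C1. The fluorophenyl group stands on C4, beside N2; the formyl group stands on C9, beside O7; the methyl group stands on C1, between the other two substituted carbons. The formal charges of the nitrile oxide are gone.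

What shape do the reacting atoms take on the way? At the saddle point, C4, N2, O7, C9 and C1 form a ring of five atoms, closed by the two forming bonds.

A bond's progress is the share made of its change in Wiberg bond order from end to end of the path; the energies, electronic, in the gas phase, at B3LYP-D3(BJ)/def2-SVP, count from the complex of the two partners. The step has a barrier of 19.5 kcal/mol and a reaction energy of -72.1 kcal/mol. The saddle point in numbers: C4-C1 2.15 Å (bond order 0.30) and O7-C9 2.35 Å (bond order 0.18).

There the two forming bonds have come 21% of their way on the mean; in its class, 118 steps computed alike, the median is 18% and eight of ten lie between 16% and 20%: this step lies at the upper edge of that span, within a point of its end. These steps split at their median reaction energy, -76.2 kcal/mol: the more downhill half has its saddle points at a median of 17%, the other half at 19%: in this class the bonds have come less far at the saddle points of the more downhill steps; this step is of the less downhill half. Three classes computed alike, in the order of their median reaction energies, each with that median and with the median of how far the bonds have come at its saddle points: this step's class, 118 steps: -76.2 kcal/mol, 18%; a transfer of two hydrogens from formic acid to a carbonyl group, drawn as one step, 66 steps: -17.7 kcal/mol, 42%; a loss of carbon monoxide from a pyrrole-2,3-dione to an imidoylketene, 49 steps: +39.7 kcal/mol, 75%. A next step of this step's class has 2 points to allow for around the class's median: eight of ten or more of its steps keep within that; less far the more downhill that next step is. At the more reliable ωB97M-V/def2-TZVP the median reaction energy for the loss of carbon monoxide from a pyrrole-2,3-dione to an imidoylketene would be about +31 kcal/mol in place of +39.7 kcal/mol.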